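At the reactant end of the path, before any bond has started to change, the reaction stands as `c1ccc(/[CH:2]=[CH:9]/[CH:3]=[CH:6]\[CH:7]=[CH2:1])cc1>>c1ccc([C@@H:2]2[CH2:1][CH:7]=[CH:6][CH:3]=[CH:9]2)cc1`. The step drawn here, read from left to right, is a 6 pi electrocyclic ring closure.

The reactant is an open chain of six carbon atoms with a phenyl group at one end, a phenyl-substituted hexatriene. Read along the chain from the phenyl group, the atoms run C2, C9, C3, C6, C7, C1. The double bonds of the chain join C2 to C9, C3 to C6 and C7 to C1, and single bonds join C9 to C3 and C6 to C7. The drawn geometry is trans at the double bond between C2 and C9, where the phenyl group and C3 stand on opposite sides, and cis at the double bond between C3 and C6, where C9 and C7 stand on the same side.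

C2 bears the phenyl group and one hydrogen. C9, C3, C6 and C7 each bear one hydrogen and no other group. C1 is an unsubstituted methylene end with two hydrogens. Of the two chain ends, then, one carries a phenyl substituent and the other carries none. The phenyl group itself takes part in no bond change: none of its atoms bears a label.

One new bond joins the two chain ends: C1-C2 forms. Nothing in the drawing breaks outright. The other five bonds of the chain change order: C1-C7 drops to a single bond, C7-C6 rises to a double bond, C6-C3 drops to a single bond, C3-C9 rises to a double bond, and C9-C2 drops to a single bond.

The product is a phenyl-substituted cyclohexadiene. It has a six-membered ring of carbon atoms with the phenyl group attached to it. Around that ring the atoms run C2, C1, C7, C6, C3, C9 and back to C2, with double bonds between C7 and C6 and between C3 and C9. C1 is now a ring methylene, bonded to C2 and C7. C2 is now a saturated ring carbon bearing the phenyl group, one hydrogen, C1 and C9; it is a stereocentre, drawn with one configuration.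

A bond's progress is the share made of its change in Wiberg bond order from end to end of the path; the energies, electronic, in the gas phase, at B3LYP-D3(BJ)/def2-SVP, count from the minimum at the reactant end of the path. This step's barrier is 18.9 kcal/mol and its reaction energy -19.2 kcal/mol. The saddle point in numbers: C1-C2 2.28 Å (bond order 0.40). 39%: so far the forming bond has come at the saddle point; over 174 steps of the class, computed alike, the median is 40%, and the middle eight tenths run from 37% to 41%: this step lies inside that span. Up to a reaction energy of -22.7 kcal/mol, their median, these steps make up the more downhill half, with saddle points at a median of 41%; the other half at 39%: in this class the two halves do not part clearly; this step is of the less downhill half. The 87 classes computed alike, cut in three by their median reaction energies: in the most downhill third (-107.9 kcal/mol to -31.5 kcal/mol) the classes' saddle points lie at a median of 27%, in the middle third at 39%, in the third at the uphill end (-9.5 kcal/mol to +39.7 kcal/mol) at 51%; this step's class, at -22.7 kcal/mol, is of the middle third; for related steps textbooks know this direction, the more downhill the earlier the saddle point, as the Hammond postulate.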